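`[Pd+:6]([c:4]1nc(nc2c1N[C@@H](N2Cc1ccccc1)C(=O)O)SCCC)(<-[OH:3][B-:2]([c:5]1ccc(F)cc1)(O)O)<-[P:1](C(C)C)(C(C)C)C(C)C`

The fused ring system on C4 stays on Pd6 on both sides of the step, with its propylsulfanyl chain, its benzyl group and its carboxylic acid, and O3 stays bonded to B2 and to Pd6. Against that fixed frame, how hard is it for the fluorophenyl ring to cross from B2 to Pd6? Here is the step: `[Pd+:6]([c:4]1nc(nc2c1N[C@@H](N2Cc1ccccc1)C(=O)O)SCCC)(<-[OH:3][B-:2]([c:5]1ccc(F)cc1)(O)O)<-[P:1](C(C)C)(C(C)C)C(C)C>>[Pd:6]([c:4]1c2N[C@H](C(=O)O)N(c2nc(n1)SCCC)Cc1ccccc1)(<-[OH:3][B:2](O)O)(<-[P:1](C(C)C)(C(C)C)C(C)C)[c:5]1ccc(F)cc1`

The change drawn is a transmetalation from boron to palladium. Pd6 carries triisopropylphosphine through P1. Energies and coordinates were obtained with OrbMol v2 (a neural network potential). On the left, Pd6 bears the positive charge and B2 the negative one, and B2 holds the fluorophenyl ring through C5 along with its hydroxyl groups, O3 among them. C5 already touches Pd6 at the start, though the drawing shows no bond between the two.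

The forecaster, working from the drawing alone, took Pd6 for a cationic centre whose open site, opposite P1, was loosely filled by C5. It judged the fluorophenyl group on the anionic boron to be nucleophilic, with its bond to B2 already stretched by donation into the electrophilic metal. It reasoned that the bridge through O3 held the group in place, which left little reorganisation, and it pictured an intramolecular ipso attack through the ring of Pd6, O3, B2 and C5, at a modest price in ring strain and lost boronate character. It then reckoned that the charge separation collapsed as B2 became neutral and that a strong metal-aryl sigma bond replaced the carbon-boron bond, which made the step clearly downhill in the gas phase, even with the new aryl opposite a strong phosphine donor and the boric acid left as a weak ligand. For the saddle it pictured an early to central point, with the forming bond a little above its final value and the ipso carbon bridging both atoms.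

Gas-phase electronic energy is meant, counted from the starting form. The path crosses an 11.8 kcal/mol barrier. The path began from a single starting conformer. On the barrier the forecaster gave 9.0 kcal/mol, which is 2.8 kcal/mol too low. The second minimum sits 2.1 kcal/mol above the first, which leaves 9.7 kcal/mol for the reverse step. The guess for end minus start, -15.0 kcal/mol, ended up 17.1 kcal/mol too low. The potential was built to copy ωB97M-V/def2-TZVPD.

How far along is the transfer at the saddle? The bond Pd6-C5 is completed, and C5-B2 is lost. At the top of the barrier Pd6-C5 stands at 2.16 Å; it is 2.34 Å in the starting form and 2.05 Å in the final form. On the forming bond at the saddle point the forecaster gave 2.22 Å, which is 0.06 Å too long. C5-B2 passes from 1.65 Å in the starting form to 2.04 Å at the top of the barrier. For the breaking bond at the saddle point the guess was 1.92 Å, 0.12 Å too short.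

What happens around the moving ring? B2-O3 moves from 1.55 Å in the starting form to 1.46 Å at the top of the barrier and to 1.40 Å in the final form. Pd6-C4 is 1.95 Å in the starting form, 1.96 Å at the top of the barrier and 1.95 Å in the final form. In the starting form Pd6-O3 is 2.14 Å, at the top of the barrier 2.17 Å. At the top of the barrier C5 stands opposite P1, and O3 opposite C4. At the top of the barrier the angle P1-Pd6-C5 is 175°, in the final form 175°.

The earlier and later steps of the cycle were left out.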